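Three bonds have to be made or broken in `COc1ccccc1C[C:6]#[CH:5].C[S:9][OH:1]>>COc1ccccc1C[C:6](=[CH2:5])[S@@:9](C)=[O:1]`: C5-H1 and C6-S9 form, and O1-H1 breaks. The step drawn here, read from left to right, is a syn addition of a sulfenic acid to an alkyne over five centres, giving the vinyl sulfoxide.

The drawing settles the bookkeeping. On the left, the alkyne `COc1ccccc1C[C:6]#[CH:5]` ends in the terminal carbon C5, joined to C6 by a triple bond, and C6 carries a methylene group that links it to a benzene ring; the ring bears a methoxy group on the carbon next to the point of attachment. The sulfenic acid `C[S:9][OH:1]` has a methyl group on S9, and S9 is bonded to O1, which holds H1. On the right, in `COc1ccccc1C[C:6](=[CH2:5])[S@@:9](C)=[O:1]`, the former H1 stands on C5, while S9 stands on C6 and keeps both its methyl group and O1. The link between C5 and C6 is drawn double there, and so is the link between S9 and O1, which is single on the left. No bond of the ring or of the methoxy group is drawn differently on the two sides. The drawing leaves open how the path between these structures runs, and that is the matter for the rest of this discussion.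

Throughout, energies are given in electronic energy at B3LYP-D3(BJ)/def2-SVP in the gas phase and a barrier is counted from the complex of the two partners, unless something else is named. In this discussion, by bond order is meant the Wiberg bond order in the IAO basis, by charge the IAO charge.

The atoms to look at are H1, with its neighbours C5 and O1, and the pair C6 and S9. In the calculation, at 1% of the stretch of the path in which the bonds change, the electronic energy at B3LYP-D3(BJ)/def2-SVP in the gas phase is 5.6 kcal/mol above the complex of the two partners, with C5-H1 at 1.91 Å (bond order 0.07), C6-S9 at 2.80 Å (0.07), O1-H1 at 0.99 Å (0.79).

Where on the path does the transition state lie? The transition state comes at 50% of the stretch of the path in which the bonds change. How high does it stand? The calculation puts the climb at a barrier of 14.3 kcal/mol above the complex of the two partners, in electronic energy at B3LYP-D3(BJ)/def2-SVP in the gas phase. Beside it stands a barrier of 18.1 kcal/mol above the complex of the two partners, in electronic energy at ωB97M-V/def2-TZVP//B3LYP-D3(BJ)/def2-SVP in the gas phase.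

How far have the bonds come at that saddle point, judged by bond order? The three forming and breaking bonds have made 38% of their change in bond order at the transition state, on average: by that measure (under 40% early, over 60% late) it is early; where it lies on the way, in per cent of the stretch, is another measure.

Do O1-H1 and C5-H1, the two bonds at H1, change together or one after the other? Along the path O1-H1 and C5-H1 change together. Which of the two has come further at the transition state? O1-H1 and C5-H1 are about equally far along at the transition state. Along the path the bonds change in one stage.

Where along the stretch does each of the three bonds reach the midpoint of its change? C5-H1 reaches half of its change at 54% of the stretch of the path in which the bonds change, C6-S9 reaches half of its change at 52% of that stretch, and O1-H1 reaches half of its change at 54% of that stretch.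

The atoms to look at next are again H1 and S9. At 96% of the stretch of the path in which the bonds change, the electronic energy at B3LYP-D3(BJ)/def2-SVP in the gas phase is 12.7 kcal/mol below the complex of the two partners, with C5-H1 at 1.10 Å (bond order 0.88), C6-S9 at 2.02 Å (0.75), O1-H1 at 1.93 Å (0.05).

The point at 96% of that stretch is not the path's end: its energy stands 6.2 kcal/mol above the minimum at the product end of the path. The step carries a -18.9 kcal/mol reaction energy between the minima at the two ends of the path, in electronic energy at B3LYP-D3(BJ)/def2-SVP in the gas phase.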